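How far does the barrier of this step shift between two kinds of calculation, and what should I allow for on the next step of its kind?

Look first at the groups in the step as drawn, `CC1(N)[N:3]=[CH:6][CH:4]=[C:8]1C>>CC1(N)[N:3]2[CH:6]=[CH:4][C:8]12C`. C8 carries a methyl group and no hydrogen, C4 and C6 carry one hydrogen each, and N3 carries no hydrogen. Next to both C8 and N3 stands the one ring carbon without a label, and it bears a methyl group and an amino group.

Steps of two public data sets, computed anew, with the same pattern of forming, breaking and order-changing bonds between the same elements make up its class.

The reactant is a single neutral molecule built on a five-membered ring of four carbons and one nitrogen. That ring holds two double bonds, one between N3 and C6 and one between C4 and C8, and the single bond C6-C4 joins them. One molecule goes in and one comes out, so the product is an isomer of the reactant, and neither side carries a formal charge.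

One bond forms in this step: C8-N3, between two atoms that are not neighbours in the reactant. The unlabelled carbon separates them on one side of the ring, C4 and C6 on the other. No bond breaks. C8-C4 drops to a single bond, C6-N3 drops to a single bond, and C6-C4 rises to a double bond.

The product has a three-membered ring and a four-membered ring, fused along the new bond. One of them runs through the unlabelled carbon, the other through C6 and C4. N3 is now bonded to three carbons, and C8 to three carbons and N3.

Both barriers are electronic energies in the gas phase, counted from the minimum at the reactant end of the path, on geometries from B3LYP-D3(BJ)/def2-SVP.

+0.5 kcal/mol: by so much this step's barrier moves from B3LYP/def2-SVP, 76.5 kcal/mol, to B3LYP-D3(BJ)/def2-SVP, 77.0 kcal/mol.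

In its class, 261 steps computed alike, the same change comes to -0.1 kcal/mol in the median and to between -0.7 kcal/mol and +0.4 kcal/mol in eight of ten: this step lies over the upper end of that span.

Between B3LYP/def2-SVP and B3LYP-D3(BJ)/def2-SVP the class's median move is small, -0.1 kcal/mol: on a next step of this class computed alike it is the allowance that counts: 0.6 kcal/mol around the barrier at B3LYP/def2-SVP with the median added, as in eight of ten or more of these steps.

On this step itself 76.5 kcal/mol with the median added gives 76.4 kcal/mol, 0.6 kcal/mol from the 77.0 kcal/mol at B3LYP-D3(BJ)/def2-SVP: within that allowance; the allowance is the longer of the span's two sides, so a step beyond the span's nearer end can still lie within the allowance; with nothing added the two barriers lie 0.5 kcal/mol apart; this step is itself among the 261 steps counted.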